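`C[C:5](C)=[CH:3]O.[H]/N=[C:7](/C)[NH2:4]`

Two methyl groups sit on C5 in `C[C:5](C)=[CH:3]O`, and a double bond joins C5 to C3, which carries a hydroxyl group and one hydrogen. In `[H]/N=[C:7](/C)[NH2:4]`, C7 carries a methyl group, the imine nitrogen and the amino nitrogen N4. The product as drawn is `[H]/N=[C:7](/C)[CH:3](O)[C:5](C)(C)[NH2:4]`.

What changes between the two sides? C7-C3 forms, N4-C5 forms and C7-N4 breaks, while C5-C3 drops to a single bond. The hydroxyl group stays on C3, the two methyl groups stay on C5, and the imine nitrogen stays on C7. The amino group has changed carbons, and the two carbons of the double bond now carry the new connections.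

What shape does the saddle point take? There the reacting atoms C7, N4, C5 and C3 form a ring of four atoms. The saddle point and the minima on both sides were optimised at B3LYP-D3(BJ)/def2-SVP, and every other level in this text is a single point on those structures.

How high is the barrier at the level of the geometry itself? The level is B3LYP-D3(BJ)/def2-SVP in the gas phase and the energies are given in electronic energy, unless something else is named; a barrier is counted from the separated molecules. On these terms the step has a barrier in electronic energy above the separated molecules at B3LYP-D3(BJ)/def2-SVP in the gas phase that comes to 50.6 kcal/mol.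

What number belongs to B3LYP/def2-SVP, whose name comes closest to that of the geometry's level? A single point on the same structures gives a barrier in electronic energy above the separated molecules at B3LYP/def2-SVP//B3LYP-D3(BJ)/def2-SVP in the gas phase that comes to 59.0 kcal/mol. Set against B3LYP-D3(BJ)/def2-SVP, B3LYP/def2-SVP//B3LYP-D3(BJ)/def2-SVP raises the barrier, counted from the separated molecules, by 8.3 kcal/mol, both in electronic energy in the gas phase.

Which barrier does M06-2X/def2-TZVP assign to this saddle point? The calculation arrives at a barrier in electronic energy above the separated molecules at M06-2X/def2-TZVP//B3LYP-D3(BJ)/def2-SVP in the gas phase that comes to 56.7 kcal/mol. Set against B3LYP-D3(BJ)/def2-SVP, M06-2X/def2-TZVP//B3LYP-D3(BJ)/def2-SVP raises the barrier, counted from the separated molecules, by 6.0 kcal/mol, both in electronic energy in the gas phase.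

One level remains, and the question for it is the same: what does ωB97M-V/def2-TZVP give for this step? Its single point yields a barrier in electronic energy above the separated molecules at ωB97M-V/def2-TZVP//B3LYP-D3(BJ)/def2-SVP in the gas phase that comes to 54.5 kcal/mol. Set against B3LYP-D3(BJ)/def2-SVP, ωB97M-V/def2-TZVP//B3LYP-D3(BJ)/def2-SVP raises the barrier, counted from the separated molecules, by 3.9 kcal/mol, both in electronic energy in the gas phase.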